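Read the drawing before anything else: `[CH:6]#[N+:4][CH2-:2].COC(=O)OC[C:3]#[CH:1]>>COC(=O)OC[C:3]1=[CH:1][CH2:2][N:4]=[CH:6]1`. In `[CH:6]#[N+:4][CH2-:2]`, C2 is the methylene end, N4 the middle atom and C6 the carbon with one hydrogen. The partner `[CH:1]#[C:3]COC(=O)OC` brings the triple bond between C3 and C1. C1 carries one hydrogen and C3 carries a methylene. C6-C3 and C2-C1 are the two new bonds. The product `COC(=O)OC[C:3]1=[CH:1][CH2:2][N:4]=[CH:6]1` has a five-membered ring. The other member keeps the first partner and the methylene on C3: `[CH:6]#[N+:4][CH2-:2].COC(=O)CC[C:3]#[CH:1]>>COC(=O)CC[C:3]1=[CH:1][CH2:2][N:4]=[CH:6]1`. What differs is the group on that methylene: methoxycarbonyloxy in `C#CCOC(=O)OC`, (methoxycarbonyl)methyl in `C#CCCC(=O)OC`. The change sits further off, on neither a reacting atom nor a neighbour of one.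

The forecaster reasoned that electrons would flow from the nitrile ylide into the triple bond, and that anything pulling charge out of that bond should lower the barrier. The forecaster judged the ester of the (methoxycarbonyl)methyl member too remote to pull much through two saturated carbons. The forecaster reasoned that the carbonyl-bound oxygen of the methoxycarbonyloxy member would drain the triple bond noticeably more through its one methylene. The forecaster concluded that the methoxycarbonyloxy member would have the lower barrier. The forecaster judged that induction across one saturated carbon would limit the size of the gap.

What follows is electronic energy at ωB97M-V/def2-TZVP on geometries from B3LYP-D3(BJ)/def2-SVP in the gas phase wherever nothing else is named, with each barrier counted from the separated molecules. Direction comes up now. The blind forecast that the methoxycarbonyloxy member would have the lower barrier holds: the barrier in electronic energy above the separated molecules at ωB97M-V/def2-TZVP//B3LYP-D3(BJ)/def2-SVP in the gas phase for the (methoxycarbonyl)methyl member, 9.2 kcal/mol, is higher than that for the methoxycarbonyloxy member, 5.8 kcal/mol. Next, the size of the gap: the blind forecast of 1.2 kcal/mol for the gap by which the methoxycarbonyloxy member would lie below the other, both barriers taken in electronic energy above the separated molecules at ωB97M-V/def2-TZVP//B3LYP-D3(BJ)/def2-SVP in the gas phase, came out 2.2 kcal/mol too small. Member against member, the barrier in electronic energy above the separated molecules at ωB97M-V/def2-TZVP//B3LYP-D3(BJ)/def2-SVP in the gas phase of the methoxycarbonyloxy member lies 3.4 kcal/mol below that of the (methoxycarbonyl)methyl member.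

Now the transition states, bond by bond. The bond orders are of Wiberg's kind, in the IAO basis, at B3LYP-D3(BJ)/def2-SVP. The questions start at C6-C3, on the carbon that carries the substituent, then go to C2-C1 at the carbon with the hydrogen. The two members are about the same in the mean share of their change in bond order that the two forming bonds have made, the share of its change in bond order that C6-C3 has made and the share of its change in bond order that C2-C1 has made, all at the transition state. Within the (methoxycarbonyl)methyl member, at the transition state of the (methoxycarbonyl)methyl member, C2-C1 and C6-C3 are about equally far along. For how evenly the two bonds change, the calculation has a synchronicity of 0.90 at the transition state of the methoxycarbonyloxy member beside a synchronicity of 0.95 at the transition state of the (methoxycarbonyl)methyl member. On position along the path, the transition state is early in both members.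

Where the step ends, the reaction energy in electronic energy between the separate, relaxed molecules of the two sides at ωB97M-V/def2-TZVP//B3LYP-D3(BJ)/def2-SVP in the gas phase for the (methoxycarbonyl)methyl member, -94.8 kcal/mol, is higher than that for the methoxycarbonyloxy member, -97.6 kcal/mol. Finally, for the geometry's level, the barrier in electronic energy above the separated molecules at B3LYP-D3(BJ)/def2-SVP in the gas phase for the (methoxycarbonyl)methyl member, 6.3 kcal/mol, is higher than that for the methoxycarbonyloxy member, 3.6 kcal/mol.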